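Reading the drawing, `C(=O)(N1C[C@H](CCc2ccccc2)N(Cc2c(ccc(OC[CH:5]=[CH2:7])[c:9]2)O)C(C1)=O)c1ccc(cc1)OC>>c12[c:9](c(c(O)cc1)CN1C(=O)CN(C[C@@H]1CCc1ccccc1)C(=O)c1ccc(cc1)OC)[CH2:7][CH:5]CO2`: C9 is the ring carbon that bears the unpaired electron on the left, and it carries no hydrogen. Its two ring neighbours are the carbon holding the allyl ether oxygen and the carbon holding the methylene that runs to the amide nitrogen of the other ring. The hydroxyl group sits one carbon beyond that second neighbour. From the ether oxygen the chain goes through a methylene to C5, and C5 is doubly bonded to the terminal carbon C7, which has two hydrogens. On the right, C7 is bonded to C9 and keeps its two hydrogens, while C5 bears the unpaired electron. The methoxybenzoyl and phenylethyl groups lie several bonds from all of these atoms.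

The change drawn is a closure of a six-membered ring by an aryl radical onto an allyl group.

The bond list: C7-C9 forms and C7-C5 drops to a single bond. No bond is drawn as breaking.

Open questions for me. How long is the new bond at the saddle point? How far has the old double bond stretched there? What is the barrier, and where does the step end?

The computation shows a C7-C9 separation of 2.30 Å at the saddle, against C7-C9 at 1.52 Å in the path's last minimum. For the other bond, the three optimised pictures give C7-C5 at 1.32 Å at the reactant end of the path, C7-C5 at 1.35 Å at the transition state and C7-C5 at 1.49 Å in the path's last minimum.

Now the energies: the zero is the minimum at the start of the path, in gas-phase electronic energy. Behind both geometries and energies stands OrbMol v2, which is a neural network potential. This closure has a barrier that comes to 6.5 kcal/mol. The step as a whole carries a -35.3 kcal/mol reaction energy from the first minimum to the last. A single initial conformer underlies the barrier. The potential aims to copy ωB97M-V in def2-TZVPD.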